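`C[C:5]#[C:9]C.C1CC1O[BH:4]OC1CC1`

C5 and C9 are the two carbons of the triple bond, and each carries one methyl group, so the alkyne is the same at both ends. B4 carries one hydrogen, H4, and two oxygens, and each of those oxygens carries a cyclopropyl group. The reaction as drawn is `C[C:5]#[C:9]C.C1CC1O[BH:4]OC1CC1>>C/[C:5](=[CH:9]\C)[B:4](OC1CC1)OC1CC1`. In the product C5-B4 and C9-H4 are new bonds and B4-H4 is lost, while C5 and C9 stay joined by a double bond.

The step drawn here, read from left to right, is a hydroboration of an alkyne by a free monomeric borane, boron and hydrogen adding to one side over four centres.

The forecaster pictured one cyclic transition state. It reasoned that the alkyne would have to donate into the empty orbital on boron before the hydride could move across. The forecaster reasoned that the oxygen lone pairs would feed that orbital and weaken boron as an acceptor. It reasoned that this should make the barrier taller than for a plain borane. The forecaster thought the cyclopropyloxy groups would add no electronic push beyond that of ordinary alkoxy groups. It expected the two methyl groups to help the donation slightly. For the reaction energy, the forecaster reasoned that trading one pi bond and the boron-hydrogen bond for a carbon-boron bond and a carbon-hydrogen bond should be strongly favourable. It expected some extra gain from conjugation between the double bond and boron.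

Now for the height of the climb: the level is ωB97M-V/def2-TZVP//B3LYP-D3(BJ)/def2-SVP in the gas phase and the energies are given in electronic energy, unless something else is named; a barrier is counted from the separated molecules. The calculation arrives at a barrier in electronic energy above the separated molecules at ωB97M-V/def2-TZVP//B3LYP-D3(BJ)/def2-SVP in the gas phase that comes to 28.6 kcal/mol. The blind forecast of 28.0 kcal/mol for the barrier in electronic energy above the separated molecules at ωB97M-V/def2-TZVP//B3LYP-D3(BJ)/def2-SVP in the gas phase lies 0.6 kcal/mol under the calculated value and counts as a hit.

That is the bare figure, and anyone planning a reaction wants to see what the corrections do to it. Next in line is a barrier in electronic energy with zero-point energy above the separated molecules at ωB97M-V/def2-TZVP//B3LYP-D3(BJ)/def2-SVP in the gas phase that comes to 29.1 kcal/mol. After that comes a barrier in enthalpy above the separated molecules at ωB97M-V/def2-TZVP//B3LYP-D3(BJ)/def2-SVP in the gas phase that comes to 28.3 kcal/mol. The free energy of activation is the difference in free energy between the saddle point and the starting molecules, the quantity that goes into a rate. On the free-energy scale the calculation reaches a barrier in free energy (harmonic, 1 atm) above the separated molecules at ωB97M-V/def2-TZVP//B3LYP-D3(BJ)/def2-SVP in the gas phase that comes to 42.3 kcal/mol. Treating the low modes after Grimme gives a barrier in free energy (low modes after Grimme, 1 atm) above the separated molecules at ωB97M-V/def2-TZVP//B3LYP-D3(BJ)/def2-SVP in the gas phase that comes to 41.9 kcal/mol. Changing the standard state gives a barrier in free energy (harmonic, 1 M) above the separated molecules at ωB97M-V/def2-TZVP//B3LYP-D3(BJ)/def2-SVP in the gas phase that comes to 40.4 kcal/mol. With both changes in place the calculation has a barrier in free energy (low modes after Grimme, 1 M) above the separated molecules at ωB97M-V/def2-TZVP//B3LYP-D3(BJ)/def2-SVP in the gas phase that comes to 40.0 kcal/mol.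

All of these barriers count from the separated molecules. The path itself begins at the complex of the two partners, and that minimum is a starting point of its own. Counted from that complex, the calculation has a barrier in electronic energy above the complex of the two partners at ωB97M-V/def2-TZVP//B3LYP-D3(BJ)/def2-SVP in the gas phase that comes to 34.7 kcal/mol. In free energy, the same count comes out as a barrier in free energy (harmonic, 1 atm) above the complex of the two partners at ωB97M-V/def2-TZVP//B3LYP-D3(BJ)/def2-SVP in the gas phase that comes to 37.0 kcal/mol.

Where does the step lead? The step ends with a reaction energy of -41.4 kcal/mol in electronic energy between the separate, relaxed molecules of the two sides at ωB97M-V/def2-TZVP//B3LYP-D3(BJ)/def2-SVP in the gas phase. The blind forecast of -38.0 kcal/mol for the reaction energy in electronic energy between the separate, relaxed molecules of the two sides at ωB97M-V/def2-TZVP//B3LYP-D3(BJ)/def2-SVP in the gas phase lies 3.4 kcal/mol over the calculated value. The two ends of the path show a reaction energy of -32.3 kcal/mol in electronic energy between the minima at the two ends of the path at ωB97M-V/def2-TZVP//B3LYP-D3(BJ)/def2-SVP in the gas phase. The same two minima show a reaction energy of -34.7 kcal/mol in electronic energy between the minima at the two ends of the path at B3LYP-D3(BJ)/def2-SVP in the gas phase.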